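`C[C@@H:1]1[C:4](Cl)=[CH:6][CH2:9][S:3]1(=O)=O`

C1-S3 and C9-S3, the two ring bonds to sulfur in `C[C@@H:1]1[C:4](Cl)=[CH:6][CH2:9][S:3]1(=O)=O>>C/[CH:1]=[C:4](\Cl)[CH:6]=[CH2:9].O=[S:3]=O`, are the ones that have to break, and none has to be made between atoms that were not already joined. The starting material is a ring of five atoms, four carbons and one sulfur, and the sulfur carries two oxygens. On one side of S3 stands C1, a stereocentre with a methyl group and one hydrogen. On the other side stands C9, a methylene carbon. C1 is joined to C4, which carries a chlorine atom, and C4 is double-bonded to C6, which carries one hydrogen and is joined to C9. S3 leaves with its two oxygens as sulfur dioxide. The four carbons are left as an open chain: C1-C4 rises to a double bond, C6-C9 rises to a double bond, and C4-C6 drops to a single bond. As drawn, this reaction is a cheletropic loss of sulfur dioxide from a 3-sulfolene to a diene; a card (the numbers of one class's reactions, counted together) of that class is counted over 34 such reactions that we have computed ourselves; all of them start from a 2-methyl-3-sulfolene with a group at position 3, or a 2-phenyl-3-sulfolene with a group at position 3 or 4; for each the path counted is the one that forms the new stereogenic double bond in the (Z) form. Electronic energies throughout, at ωB97M-V/def2-TZVP//B3LYP-D3(BJ)/def2-SVP in the gas phase; barriers are measured from the minimum at the reactant end of the path. Eight of ten barriers of the card lie between 31.9 kcal/mol and 37.2 kcal/mol; the median is 33.0 kcal/mol. With each member left out in turn, the median of the others misses its barrier by 1.5 kcal/mol on the mean and comes within two kcal/mol for 74% of them. Without this reaction in the count the card's median, its estimate, is 33.0 kcal/mol. The barrier that the calculation finds for this reaction is 32.8 kcal/mol. The range of eight in ten of the card's barriers has this one inside it. The estimate is 0.2 kcal/mol too high; this miss is smaller than the card's mean error, 1.5 kcal/mol. For the two breaking bonds the card keeps two counts: one of the shorter and one of the longer in each reaction; at the saddle point, the card has the shorter breaking bond (C1-S3 here) between 2.17 Å and 2.29 Å in eight of ten reactions and estimates 2.21 Å; calculated: 2.20 Å; the card has the longer breaking bond (C9-S3 here) between 2.36 Å and 2.52 Å in eight of ten reactions and estimates 2.41 Å; calculated: 2.41 Å.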